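`Clc1cccc([C:5](c2cccc(Cl)c2)=[O+:1][O-:8])c1.[NH3:9]`

Two new bonds, C5-N9 and O8-H9, have to be made and one, N9-H9, has to be broken in the reaction `Clc1cccc([C:5](c2cccc(Cl)c2)=[O+:1][O-:8])c1.[NH3:9]>>Clc1cccc([C:5](c2cccc(Cl)c2)([O:1][OH:8])[NH2:9])c1`. The step drawn here, read from left to right, is an addition of an N-H bond across a carbonyl oxide. The left side holds two molecules. One, `[O-:8][O+:1]=[C:5](c1cccc(Cl)c1)c1cccc(Cl)c1`, is an overall neutral carbonyl oxide: C5 is double-bonded to O1, O1 carries a formal positive charge, and the terminal O8, bonded only to O1, carries a formal negative charge. C5 has two further substituents, two identical benzene rings, each bearing one chlorine atom meta to the ring carbon joined to C5. The other molecule, `[NH3:9]`, is ammonia: N9 holds three hydrogen atoms, one of them named H9, and carries no formal charge. The right side has a single molecule, `[NH2:9][C:5]([O:1][OH:8])(c1cccc(Cl)c1)c1cccc(Cl)c1`. N9 is joined there to C5 as an amino group with its two remaining hydrogen atoms. H9 passes from N9 to O8, and O8 is the end of a hydroperoxy group, with O1 linking it to C5. C5-O1 drops to a single bond. C5 has four single bonds in the product, to N9, to O1 and to one carbon of each ring. The formal charges on O1 and O8 are gone from the drawing, and each of these oxygen atoms has two single bonds. All energies are electronic energies in the gas phase; reaction energies are differences between the separate, relaxed molecules of the two sides; both levels are run on one set of geometries, from B3LYP-D3(BJ)/def2-SVP. From B3LYP/def2-SVP to B3LYP-D3(BJ)/def2-SVP this step's reaction energy goes from -36.8 kcal/mol to -41.8 kcal/mol: a shift of -5.0 kcal/mol. For this class (41 counted steps), the shift has a median of -6.8 kcal/mol, eight of ten from -8.6 kcal/mol to -5.0 kcal/mol; this step, one of those counted, lies at the upper end of that span. For a further step in this class, take 6.8 kcal/mol off the value at B3LYP/def2-SVP, and the result estimates that step's reaction energy at B3LYP-D3(BJ)/def2-SVP, give or take 1.8 kcal/mol, as far as that span reaches from the median; the margin tells how well the one level can stand in for the other in this class, not how accurate either is. Worked on this step, -36.8 kcal/mol less 6.8 kcal/mol makes -43.6 kcal/mol, against -41.8 kcal/mol at B3LYP-D3(BJ)/def2-SVP, a gap of 1.8 kcal/mol, inside the margin; taken over unchanged, the value at B3LYP/def2-SVP would lie 5.0 kcal/mol from the one at B3LYP-D3(BJ)/def2-SVP.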